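A student asks: in how many ways can these two molecules add to one another, and how high is the barrier on each way?

Let us begin with the drawing. The diene `C/[CH:9]=[CH:2]/[CH:3]=[CH:7]/CO` has a methyl group on C9 and a hydroxymethyl group on C7, and these two carbons are the ends of the chain C9, C2, C3, C7. The dienophile `NC(=O)[CH:8]=[CH2:1]` has a carbamoyl group on C8, while C1 is a plain methylene end.

Now you can see the fork. Path 3, drawn as `C/[CH:9]=[CH:2]/[CH:3]=[CH:7]/CO.NC(=O)[CH:8]=[CH2:1]>>C[C@@H:9]1[CH:2]=[CH:3][C@H:7](CO)[CH2:1][C@@H:8]1C(N)=O`, forms C9-C8 and C7-C1, and this puts the carbamoyl carbon beside the methyl-bearing carbon. Path 1, drawn as `C/[CH:9]=[CH:2]/[CH:3]=[CH:7]/CO.NC(=O)[CH:8]=[CH2:1]>>C[C@H:9]1[CH:2]=[CH:3][C@@H:7](CO)[C@@H:8](C(N)=O)[CH2:1]1`, forms C9-C1 and C7-C8, and this puts the carbamoyl carbon beside the hydroxymethyl-bearing carbon. Path 2 forms C9-C1 and C7-C8 as well, and its transition state is exo, whereas that of path 1 is endo. Path 4 forms C9-C8 and C7-C1, and its transition state is exo, whereas that of path 3 is endo. On each path the reacting atoms form a ring of six atoms at the transition state. C2-C3 rises to a double bond, and C9-C2 and C3-C7 each drop to a single bond, as does the bond between C1 and C8.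

What might one foresee from the structures alone? The forecaster reasoned that both ends of the diene would carry alkyl donors of like strength, and that the groups meeting at the transition state would decide the matter. The forecaster thought that in paths 1 and 2 the hydroxyl group would reach the carbonyl oxygen of the amide, and that this contact would outweigh the penalty of a larger neighbour. In paths 3 and 4 such a contact should be out of reach. The forecaster reasoned that path 2 would offer the contact its best geometry, and that path 1 would offer a less comfortable one. In the forecaster's view the ordinary endo preference would place path 3 below path 4.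

The level is ωB97M-V/def2-TZVP//B3LYP-D3(BJ)/def2-SVP in the gas phase, the energies are given in electronic energy and a barrier is counted from the separated molecules, unless something else is named. The blind forecast that the barriers would rise in the order path 2, path 1, path 3 and path 4 stays open: the calculation does not settle it: in rising order of the barrier in electronic energy above the separated molecules at ωB97M-V/def2-TZVP//B3LYP-D3(BJ)/def2-SVP in the gas phase: path 2, 15.9 kcal/mol, and path 1, 16.0 kcal/mol, and path 3, 16.4 kcal/mol, and path 4, 16.6 kcal/mol, about the same.

Look closely at the pairing that joins C7 to C8: the barrier in electronic energy above the separated molecules at ωB97M-V/def2-TZVP//B3LYP-D3(BJ)/def2-SVP in the gas phase of path 2 and that of path 1 lie 0.1 kcal/mol apart, which counts as about the same. Path 2 and path 1 lie too close to name a winner. Over the whole series the calculation comes to a range of 0.7 kcal/mol between the lowest and the highest value of the barrier in electronic energy above the separated molecules at ωB97M-V/def2-TZVP//B3LYP-D3(BJ)/def2-SVP in the gas phase in the series.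

Next, let us follow the paths to their transition states. The bond orders are of Wiberg's kind, in the IAO basis and the charges are IAO charges, at B3LYP-D3(BJ)/def2-SVP. The transition state is early in all four paths.

Take the endo member of the pairing that joins C9 to C8: C9-C8 stands at 29% of its change in bond order at the transition state of path 3, and C7-C1 stands at 44% of its change in bond order. In the endo member of the pairing that joins C9 to C1, C9-C1 stands at 45% of its change in bond order at the transition state of path 1, and C7-C8 stands at 27% of its change in bond order. At the transition state of path 1, C7-C8 is less advanced than C9-C1. For the exo partner of that pairing, C9-C1 stands at 45% of its change in bond order at the transition state of path 2, and C7-C8 stands at 27% of its change in bond order. At the transition state of path 2, C9-C1 is further along than C7-C8. That leaves the exo member of the pairing that joins C9 to C8: C9-C8 stands at 27% of its change in bond order at the transition state of path 4, and C7-C1 stands at 47% of its change in bond order. At the transition state of path 4, C7-C1 is further along than C9-C8.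

Turn now to the charges on the two dienophile carbons. The endo member joining C9 to C8 carries a charge of -0.20 e on C8 at the transition state of path 3 and a charge of -0.25 e on C1. The endo member joining C9 to C1 carries a charge of -0.24 e on C1 at the transition state of path 1 and a charge of -0.22 e on C8.

Finally, the products. Each one is a ring of six carbons with a double bond between C2 and C3. The product `C[C@@H]1C=C[C@H](CO)C[C@@H]1C(N)=O` comes with a reaction energy of -42.6 kcal/mol in electronic energy between the separate, relaxed molecules of the two sides at ωB97M-V/def2-TZVP//B3LYP-D3(BJ)/def2-SVP in the gas phase on path 3. The product `C[C@H]1C=C[C@@H](CO)[C@@H](C(N)=O)C1` comes with a reaction energy of -46.8 kcal/mol in electronic energy between the separate, relaxed molecules of the two sides at ωB97M-V/def2-TZVP//B3LYP-D3(BJ)/def2-SVP in the gas phase on path 1. The product `C[C@@H]1C=C[C@H](CO)[C@@H](C(N)=O)C1` comes with a reaction energy of -47.1 kcal/mol in electronic energy between the separate, relaxed molecules of the two sides at ωB97M-V/def2-TZVP//B3LYP-D3(BJ)/def2-SVP in the gas phase on path 2. The product `C[C@H]1C=C[C@@H](CO)C[C@@H]1C(N)=O` comes with a reaction energy of -45.8 kcal/mol in electronic energy between the separate, relaxed molecules of the two sides at ωB97M-V/def2-TZVP//B3LYP-D3(BJ)/def2-SVP in the gas phase on path 4.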